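Substituents sit on or next to every reacting atom of `COC(=O)C[N-:7]/[N+:8](C)=[N:5]/C.C[CH:2]=[CH2:1]>>COC(=O)C[N:7]1[N:8](C)[N:5](C)[CH2:1][C@@H:2]1C`, apart from the terminal carbon of the alkene, which bears only hydrogens. The step drawn here, read from left to right, is a 1,3-dipolar cycloaddition of an azimine to an alkene.

The azimine `C/[N:5]=[N+:8](\C)[N-:7]CC(=O)OC` is an open chain of three nitrogen atoms, N7, N8 and N5, and each of the three carries one carbon substituent. N7 bears a methylene group, that carbon carries the methyl ester group, and N7 also has the formal negative charge. N8, the middle atom, bears a methyl group and the formal positive charge. N5 bears a methyl group as well and is drawn doubly bonded to N8. The alkene `[CH2:1]=[CH:2]C` is propene: C1 is its terminal methylene carbon, and C2 carries one hydrogen and the methyl group.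

Two bonds form between the two molecules. N5-C1 joins the nitrogen with the methyl group to the methylene carbon of the alkene, and N7-C2 joins the nitrogen with the ester arm to the alkene carbon that bears the methyl group. N5-N8 drops to a single bond, and C1-C2 drops to a single bond.

The product `COC(=O)C[N:7]1[C@@H:2](C)[CH2:1][N:5](C)[N:8]1C` contains a saturated ring of five atoms, three nitrogens in a row and two carbons, with no formal charge on any atom. Each ring nitrogen still bears its substituent, and C2 is now a stereocentre of the configuration drawn, with its methyl group and one hydrogen.

The geometries come from B3LYP-D3(BJ)/def2-SVP; the barriers, electronic energies in the gas phase, count from the separated molecules. -8.2 kcal/mol: by so much this step's barrier moves from B3LYP/def2-SVP, 27.7 kcal/mol, to B3LYP-D3(BJ)/def2-SVP, 19.5 kcal/mol. Eight of ten of the 154 steps of its class computed alike show a move between -11.6 kcal/mol and -8.5 kcal/mol, with a median of -10.3 kcal/mol: this step lies over the upper end of that span. What to allow for on a next step of this class computed alike: 1.8 kcal/mol around the barrier at B3LYP/def2-SVP with the class's median added, as in eight of ten or more of these steps. For this step the sum did not come within the allowance: 17.4 kcal/mol, 2.1 kcal/mol from its barrier at B3LYP-D3(BJ)/def2-SVP.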